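`O=c1o[cH:3][cH:1][cH:7][c:2]1F.C[C:5]#[C:4]Br>>C[C:5]1=[C:4](Br)[C@:2]2(F)C(=O)O[C@H:3]1[CH:1]=[CH:7]2`

`O=c1o[cH:3][cH:1][cH:7][c:2]1F.CO[C:4]#[C:5]C>>CO[C:4]1=[C:5](C)[C@H:3]2OC(=O)[C@:2]1(F)[CH:7]=[CH:1]2`

The pair shown is made of two reactions of a single class: from left to right as drawn, a Diels-Alder reaction of a 2-pyrone with an alkyne each time.

Both reactions start from the same fluorinated pyrone, with fluorine on C2, and in both the alkyne carries a methyl group on C5. The left-hand side of the bromo member holds this pyrone and the alkyne `C[C:5]#[C:4]Br`; that of the methoxy member holds the pyrone and the alkyne `C[C:5]#[C:4]OC`. Each right-hand side is one bicyclic molecule: a six-membered ring of carbon atoms spanned by a two-atom bridge, made up of the carbonyl carbon and the ring oxygen. Two bonds form, the same two in both reactions: C2-C4 and C3-C5. No connection between two atoms is gone on the right-hand side. C4-C5, a triple bond on the left, is a double bond on the right. C7-C1 rises to a double bond, while C2-C7 and C1-C3 drop to single bonds. The one group that is changed is a bromine atom in the bromo member and a methoxy group, bound through its oxygen, in the methoxy member. On each side this group stands directly on C4, an atom whose bonds change: on an alkyne carbon on the left, and on a ring alkene carbon bonded to C2 on the right.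

For both members the reaction energy is taken between the separate, relaxed molecules of the two sides, right-hand side less left-hand side; lower means further towards the negative; at 1.0 kcal/mol or less apart, two reaction energies are too close to call; neither the kind of energy nor the level changes: each number is an electronic reaction energy at B3LYP-D3(BJ)/def2-SVP; the four numbers rest on the structures optimised in the gas phase.

In the gas phase the bromo member shows a reaction energy of -41.0 kcal/mol, the methoxy member one of -42.7 kcal/mol, so that the methoxy member lies 1.7 kcal/mol lower.

In a conductor-like polarizable continuum model of acetonitrile the reaction energy of the bromo member is -40.1 kcal/mol and that of the methoxy member -40.4 kcal/mol: too close to call, the difference being 0.3 kcal/mol.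

Subtracting the bromo member's reaction energy from the methoxy member's gives the energy of a formal exchange: the methoxy member's reaction forwards, the bromo member's backwards.

The step from the gas phase to the conductor-like model of acetonitrile changes the reaction energy of the bromo member by +0.9 kcal/mol and that of the methoxy member by +2.3 kcal/mol; the difference was -1.7 kcal/mol and becomes -0.3 kcal/mol: a change of 1.4 kcal/mol.

In this class, where 533 pairs of 315 reactions are counted, 0.5 kcal/mol is the median size of a difference's change, 2.0 kcal/mol that of a reaction energy's shift; in eight pairs out of ten the change is 0.9 kcal/mol or less; for the 414 pairs that can be ranked in the gas phase, the ranking in the conductor-like model of acetonitrile is the same in 383, reversed in none and too close to call in 31; this pair is part of that count.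

In the case of one more pair from this class, take the difference in the conductor-like model of acetonitrile to be its value in the gas phase: within 0.9 kcal/mol of that value eight times out of ten; of the 414 ranked pairs the ranking survives in 383; one reaction energy alone shifts by 2.0 kcal/mol in the median, at least double the 0.5 kcal/mol of a difference; whether the continuum model is right in itself, these counts do not say.

For this pair the rule is off by 1.4 kcal/mol, a miss outside the 0.9 kcal/mol that covers eight pairs in ten; the ranking that can be given in the gas phase, with the methoxy member lower, is too close to call in the conductor-like model of acetonitrile.

How often such an estimate holds was counted on some computed cases of the class; for further cases it may hold less often.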